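Groups next to the metal first, and here is the whole step: `COc1ccc2c(c1[CH:6]=[O:5])C[C@H]([OH:1])OC2.[IrH+:4]1<-2<-3<-4<-5(<-[NH2:9]CC[N:3]1S(=O)(=O)c1ccc(cc1)C)<-[cH]1[cH]5[cH]2[cH-]3[cH]41>>COc1ccc2c(c1[CH2:6][OH:5])C[C@H]([OH:1])OC2.[Ir+:4]1<-2<-3<-4<-5([N:3](S(=O)(=O)c6ccc(cc6)C)CC[NH:9]1)<-[cH]1[cH-]2[cH]3[cH]4[cH]51`

The ligands of Ir4 at the start include cyclopentadienyl and a tosylated ethylenediamine. Ir4 also carries the hydride H4, and it holds both nitrogens of the diamine: N3, which bears the sulfonyl group, and N9, which bears H9a and H9b. A chain of carbons links N3 to N9, giving a five-membered ring with the metal in it. The charges drawn on the metal and on its ring cancel, and the complex is neutral. The origin of the energies and coordinates is OrbMol v2 (a neural network potential).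

Now the partner. C6 and O5 make up an aldehyde group on a benzene ring, and the neighbouring ring carbon has a methoxy group. Fused to that benzene is a six-membered ring with an oxygen in it. The carbon next to that ring oxygen bears the hydroxyl oxygen O1 and is a drawn stereocentre. The step is the reduction of a carbonyl group by an iridium hydride and the amine bound beside it. By the drawing, C6-H4 and O5-H9b form, and Ir4-H4 and N9-H9b break. In the end drawing C6 is a methylene carbon between the benzene ring and O5, which makes the partner an alcohol, and N9 keeps H9a.

The drawing leaves some things open for me. Do the partners stay together at both ends of the step? Which way round do they meet? Does the hydride reach carbon ahead of the proton? How far is H9a from O1 along the way?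

At the start and at the end the two molecules lie together as a single complex. The aromatic ring on C6 faces the ring ligand of Ir4, and the opposite arrangement was not computed.

Hydride first. Ir4-H4 is 1.58 Å in the reactant form and 1.87 Å at the saddle. C6-H4 is 1.24 Å in the transition structure and 1.10 Å in the product form. The hydride still bridges metal and carbon at the saddle point, nearer to carbon, while the proton is on the move. At the saddle point the angle Ir4-H4-C6 comes to 145°.

Then the proton. N9-H9b runs from 1.02 Å in the reactant form to 1.21 Å at the transition state. In the product form O5-H9b is 0.98 Å. No length is given for O5-H9b at the saddle, where the method is less certain.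

Now the heavier atoms. At the transition state O5-C6 comes to 1.32 Å; it is 1.21 Å in the reactant form and 1.41 Å in the product form. At the saddle point Ir4-N9 comes to 2.09 Å; it is 2.14 Å in the reactant form and 1.98 Å in the product form. Ir4-N3 goes from 2.09 Å through 2.06 Å in the transition state to 1.98 Å.

And the last question, on the far side of the partner. H9a···O1 is 2.3 Å in the reactant form, 4.3 Å in the transition state and 3.9 Å in the product form.

OrbMol v2 imitates ωB97M-V/def2-TZVPD, and a small network trained at this level on like steps corrected its electronic energies. Now the energies. Counting starts at the first minimum, in gas-phase electronic energy. The step has to get over an activation barrier of 24.9 kcal/mol. Just one starting conformer and arrangement of the partners was followed. The step ends 9.4 kcal/mol above its start. Zero-point energy is left out of the electronic energies, while a hydrogen moves in this step.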